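What is the barrier for the addition of the sulfine `C=[S+][O-]` to `C#CC(C)=O`, and how does that number change with the method and the medium?

In `[CH2:7]=[S+:4][O-:9]` the methylene carbon C7 is double-bonded to S4, and S4 carries O9. S4 bears the formal positive charge and O9 the formal negative one. In `CC(=O)[C:5]#[CH:1]` the terminal carbon C1 bears a hydrogen, and C5 bears the ketone group. The product is `CC(=O)[C:5]1=[CH:1][O:9][S:4][CH2:7]1`. C7-C5 and O9-C1 form, so two new bonds close. C7-S4 drops to a single bond, and C5-C1 drops to a double bond. The ring of the product holds five atoms: C5, C1, O9, S4 and C7.

The forecaster pictured C7, S4 and O9 as a three-atom dipole adding in one concerted step across the triple bond. It reasoned that the ketone should pull electron density from the triple bond and make the alkyne a good partner. It expected the carbon end of the sulfine to be the electron-rich end, probably mistakenly, since that is usually taken to be the oxygen, and so it thought the carbon end should pair naturally with C1. On that premise the forecaster judged the path to C5 a mismatch that should cost barrier height. It thought the sulfine a small and quite reactive dipole, so the step should stay accessible. For the overall change the forecaster reasoned that turning pi bonds into two sigma bonds should make the reaction clearly downhill. It expected the weak sulfur-oxygen single bond of the product to temper that gain, and the loss of the dipole's own stabilisation should do the same.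

Numbers need a convention: barriers are counted from the separated molecules; unless something else is named they are given in electronic energy, in the gas phase, at ωB97M-V/def2-TZVP//B3LYP-D3(BJ)/def2-SVP. For this saddle point the calculation gives a barrier of 18.0 kcal/mol in electronic energy above the separated molecules at ωB97M-V/def2-TZVP//B3LYP-D3(BJ)/def2-SVP in the gas phase. The blind forecast of 16.0 kcal/mol for the barrier in electronic energy above the separated molecules at ωB97M-V/def2-TZVP//B3LYP-D3(BJ)/def2-SVP in the gas phase was 2.0 kcal/mol too low, which counts as a hit.

Now the overall energy change. Across the whole reaction, the computed result is a reaction energy in electronic energy between the separate, relaxed molecules of the two sides at ωB97M-V/def2-TZVP//B3LYP-D3(BJ)/def2-SVP in the gas phase that comes to -59.6 kcal/mol. The blind forecast of -33.0 kcal/mol for the reaction energy in electronic energy between the separate, relaxed molecules of the two sides at ωB97M-V/def2-TZVP//B3LYP-D3(BJ)/def2-SVP in the gas phase was 26.6 kcal/mol too high.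

The next question is what the choice of method does to the barrier. The barrier in electronic energy above the separated molecules in the gas phase, always with the saddle point and the minima on both sides as optimised at B3LYP-D3(BJ)/def2-SVP, comes to 7.9 kcal/mol at B3LYP-D3(BJ)/def2-SVP, 12.4 kcal/mol at M06-2X/6-311+G(d,p), 6.9 kcal/mol at PBE0-D3(BJ)/def2-SVP, 20.2 kcal/mol at ωB97X-D/def2-TZVP and 18.0 kcal/mol at ωB97M-V/def2-TZVP. Read as shifts, in electronic energy in the gas phase, the change from B3LYP-D3(BJ)/def2-SVP to M06-2X/6-311+G(d,p)//B3LYP-D3(BJ)/def2-SVP raises the barrier, counted from the separated molecules, by 4.5 kcal/mol. Next, in electronic energy in the gas phase, the change from B3LYP-D3(BJ)/def2-SVP to PBE0-D3(BJ)/def2-SVP//B3LYP-D3(BJ)/def2-SVP moves the barrier, counted from the separated molecules, by 0.9 kcal/mol, which counts as about the same. Third of the three, in electronic energy in the gas phase, the change from B3LYP-D3(BJ)/def2-SVP to ωB97X-D/def2-TZVP//B3LYP-D3(BJ)/def2-SVP raises the barrier, counted from the separated molecules, by 12.3 kcal/mol.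

The medium comes last, with two continuum models for each of two solvents. For the first solvent, going from the gas phase to a conductor-like polarizable continuum model of acetonitrile at B3LYP-D3(BJ)/def2-SVP, in electronic energy, raises the barrier, counted from the separated molecules, by 2.8 kcal/mol. With the second model, going from the gas phase to the SMD (solvation model based on density) continuum model of acetonitrile at B3LYP-D3(BJ)/def2-SVP, in electronic energy, raises the barrier, counted from the separated molecules, by 1.7 kcal/mol. The other solvent gives a pair as well. Going from the gas phase to a conductor-like polarizable continuum model of toluene at B3LYP-D3(BJ)/def2-SVP, in electronic energy, raises the barrier, counted from the separated molecules, by 1.5 kcal/mol. Finally, going from the gas phase to the SMD (solvation model based on density) continuum model of toluene at B3LYP-D3(BJ)/def2-SVP, in electronic energy, moves the barrier, counted from the separated molecules, by 0.7 kcal/mol, which counts as about the same.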